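How high is the barrier of this step, and where along the path does its saddle point lie?

The step as drawn: `C[CH2:5][C:3][O:4]C>>C/[CH:5]=[CH:3]\[O:4]C`. As drawn, from left to right, this step is a 1,2-shift of hydrogen in a singlet carbene.

Reading the drawing for later me: in the reactant, C3 has two neighbours, C5 and O4, and O4 carries a methyl group. C5 holds H5, a second hydrogen and another methyl group. In the product, C3 holds the former H5 as well, and C5 and C3 are joined by a double bond. So H5-C3 forms and H5-C5 breaks, and C5-C3 rises to a double bond in the same step.

Open points: how long are the two contacts to H5 at the saddle point? How far has each bond come? What happens to C3-O4, drawn single on both sides? Which way does charge shift as H5 crosses?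

Start from the ends of the move. The calculation has an H5-C5 distance of 1.11 Å at the reactant end of the path, and on the other side an H5-C3 distance of 1.10 Å at the product end of the path. Between these, the optimised saddle point has 1.31 Å for H5-C3 and 1.36 Å for H5-C5 at the transition state. Is the motion there really that of H5? This structure has a single imaginary frequency of 1342i cm-1, and of the stretching of the two forming and breaking bonds in the imaginary mode, H5-C5 makes up 64%.

Now the yardstick for how far each bond has come: charges are IAO charges and bond orders are Wiberg bond orders in the IAO basis, at B3LYP-D3(BJ)/def2-SVP. The saddle point carries an H5-C3 bond order of 0.48 at the transition state and an H5-C5 bond order of 0.43. Put as progress, H5-C3 has covered 50% of the way to its product bond order, and H5-C5 has covered 53% of the way to its product bond order. Where does that leave the saddle point? The saddle point is central, and the path has a single stage.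

Next, the two bonds between heavy atoms. At this same point the structure has a C5-C3 bond order of 1.45 at the transition state alongside a C3-O4 bond order of 1.15.

Charge, atom by atom, with each atom's two ends of the comparison kept side by side. For the travelling hydrogen, the calculation sets a charge of 0.15 e on H5 at the reactant end of the path beside a charge of 0.20 e on H5 at the transition state. The atom it leaves has a charge of -0.26 e on C5 at the reactant end of the path and then a charge of -0.14 e on C5 at the transition state. The atom receiving it has a charge of -0.06 e on C3 at the reactant end of the path and then a charge of -0.14 e on C3 at the transition state.

Now the height of the climb. The level is ωB97M-V/def2-TZVP//B3LYP-D3(BJ)/def2-SVP in the gas phase and the energies are given in electronic energy, unless something else is named; a barrier is counted from the minimum at the reactant end of the path. Crossing the saddle point costs a barrier of 21.5 kcal/mol in electronic energy above the minimum at the reactant end of the path at ωB97M-V/def2-TZVP//B3LYP-D3(BJ)/def2-SVP in the gas phase. Does a continuum model around the molecule move that number? Going from the gas phase to the SMD (solvation model based on density) continuum model of acetonitrile at B3LYP-D3(BJ)/def2-SVP, in electronic energy, moves the barrier, counted from the minimum at the reactant end of the path, by 0.5 kcal/mol, which counts as about the same.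

And where does the step end? The path closes with a reaction energy of -38.7 kcal/mol in electronic energy between the minima at the two ends of the path at ωB97M-V/def2-TZVP//B3LYP-D3(BJ)/def2-SVP in the gas phase.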